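Exam question: which bonds change in the step `C[C:7]1=[CH:1][CH2:8][S:2](=O)(=O)[CH2:3][CH:4]=[C:10]1C(=O)C(F)(F)F>>C/[C:7]([CH:1]=[CH2:8])=[C:10](\C(=O)C(F)(F)F)[CH:4]=[CH2:3].O=[S:2]=O`, and what stands on each side of it?

The bonds to break are C8-S2 and C3-S2, and between atoms that were unbonded on the reactant side, none is made.

As drawn, from left to right, this step is a cheletropic loss of sulfur dioxide from a 2,7-dihydrothiepine 1,1-dioxide to a hexa-1,3,5-triene whose middle double bond is cis along the chain.

In the triene that forms, the chain runs cis through the middle double bond, so the two other groups on that bond, one of them a methyl group, stand cis to each other; whether the bond is labelled E or Z depends only on the priority ranks of its groups.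

The reactant `C[C:7]1=[CH:1][CH2:8][S:2](=O)(=O)[CH2:3][CH:4]=[C:10]1C(=O)C(F)(F)F` has a ring of seven atoms, six carbons and one sulfur. S2 bears two oxygens and is bonded to the methylene carbons C8 and C3. C8 is joined to C1 and C3 to C4, and C1 and C4 each bear one hydrogen. The double bonds of the ring are C7-C1 and C10-C4, and C7 and C10 are bonded to each other. C7 carries a methyl group. C10 carries a trifluoroacetyl group, whose carbonyl carbon is bonded to a trifluoromethyl group.

Two molecules stand on the product side. One is `[CH2:8]=[CH:1]/[C:7](C)=[C:10](\[CH:4]=[CH2:3])C(=O)C(F)(F)F`, an open chain of six carbons running C8, C1, C7, C10, C4, C3, with no sulfur in it and with C8 and C3 as its methylene ends. The other is sulfur dioxide, `O=[S:2]=O`, in which S2 is bonded to its two oxygens and to no carbon.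

Within the carbon skeleton, C8-C1 rises to a double bond, and C4-C3 rises to a double bond. C7-C10, drawn single in the ring, rises to a double bond. C1-C7 drops to a single bond, and C10-C4 drops to a single bond.

All energies are electronic energies in the gas phase; both levels are run on one set of geometries, from B3LYP-D3(BJ)/def2-SVP; reaction energies are differences between the separate, relaxed molecules of the two sides.

From B3LYP-D3(BJ)/def2-SVP to ωB97M-V/def2-TZVP this step's reaction energy goes from 17.4 kcal/mol to 25.1 kcal/mol, a shift of +7.7 kcal/mol.

For this class (137 counted steps), the median shift is +7.2 kcal/mol, with eight of ten between +5.3 kcal/mol and +8.6 kcal/mol; this step is among those counted and lies inside that span.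

On a further step of the class, the class's rule gives that step's reaction energy at ωB97M-V/def2-TZVP as the one at B3LYP-D3(BJ)/def2-SVP plus 7.2 kcal/mol, give or take 1.9 kcal/mol, as far as that span reaches from the median; what the margin covers is the shift's spread among the counted steps, not the error of either level.

For this step the rule yields 17.4 kcal/mol plus 7.2 kcal/mol, that is 24.6 kcal/mol, against 25.1 kcal/mol at ωB97M-V/def2-TZVP; the difference, 0.5 kcal/mol, is inside the margin.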